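Start with the frontier orbitals of the two molecules in front of you: partner A is `C[CH:2]=[N+:8]=[N-:6]`, which bears C2, N6 and N8, and partner B is `CCN=[C:5]=[S:3]`, which bears S3 and C5. For partner A you have the HOMO of partner A at -5.7 eV at B3LYP-D3(BJ)/def2-SVP and the LUMO of partner A at -1.2 eV at B3LYP-D3(BJ)/def2-SVP. For partner B you have the HOMO of partner B at -6.5 eV at B3LYP-D3(BJ)/def2-SVP and the LUMO of partner B at -0.1 eV at B3LYP-D3(BJ)/def2-SVP. Which filled orbital sits closest to which empty one? The gap from the HOMO of partner B to the LUMO of partner A at B3LYP-D3(BJ)/def2-SVP, 5.3 eV, is smaller than the gap from the HOMO of partner A to the LUMO of partner B at B3LYP-D3(BJ)/def2-SVP, 5.6 eV. Keep a related question in mind for later: which partner gives electrons once the two meet?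

Now look at the step as drawn: `C[CH:2]=[N+:8]=[N-:6].CCN=[C:5]=[S:3]>>CC/N=[C:5]1/[C@@H:2](C)[N:8]=[N:6][S:3]1`. The step drawn here, read from left to right, is a 1,3-dipolar cycloaddition of a diazo compound to an isothiocyanate.

Put the two sides next to each other and read off what has to change. C2 carries a methyl group and a hydrogen, and it is bonded to N8, which is bonded to N6. C5 is bonded to S3 and to the nitrogen bearing the ethyl group. Two bonds form, C2-C5 and N6-S3. C2-N8 drops to a single bond, and C5-S3 drops to a single bond too. The methyl group and the ethyl group stay as they are, and the product holds a five-membered ring. What do you want to know next? Does one path carry both new bonds, or does an intermediate stand between them? Which of the two comes first? And how high is the climb?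

Before we go on, a word on terms: by bond order is meant the Wiberg bond order in the IAO basis, by charge the IAO charge, at B3LYP-D3(BJ)/def2-SVP. At the transition state the optimised structure has C2-C5 at 2.09 Å and N6-S3 at 2.86 Å at the transition state. At the product end of the path you find a C2-C5 distance of 1.53 Å at the product end of the path and an N6-S3 distance of 1.87 Å. How far has each bond come? The transition state carries a C2-C5 bond order of 0.39 at the transition state and an N6-S3 bond order of 0.15. Put as progress, C2-C5 stands at 41% of its change in bond order, and N6-S3 stands at 16% of its change in bond order. Where does that place the structure on the path? The two forming bonds have made 29% of their change in bond order on average, and the saddle point is early. And the sequence? Along the path C2-C5 changes before N6-S3, and along the path the bonds change in one stage. What moves in the crossing itself? The structure has a single imaginary frequency of 300i cm-1, and of the stretching of the two forming bonds in the imaginary mode, C2-C5 makes up 88%.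

Now back to the electrons. Take partner A, atom by atom. C2 shows -0.24 e on C2 at the reactant end of the path and -0.12 e on C2 at the transition state. N6 shows -0.17 e on N6 at the reactant end of the path and -0.02 e on N6 at the transition state. Then take partner B. S3 shows -0.09 e on S3 at the reactant end of the path and -0.15 e on S3 at the transition state. C5 shows 0.05 e on C5 at the reactant end of the path and 0.01 e on C5 at the transition state.

So how high is the climb? For the energies, unless something else is named, barriers are counted from the complex of the two partners and given in electronic energy, in the gas phase, at ωB97M-V/def2-TZVP//B3LYP-D3(BJ)/def2-SVP. The calculation gives a 16.6 kcal/mol barrier above the complex of the two partners, in electronic energy at ωB97M-V/def2-TZVP//B3LYP-D3(BJ)/def2-SVP in the gas phase. And where does the step end? There you meet a reaction energy that comes to -15.7 kcal/mol between the minima at the two ends of the path, in electronic energy at ωB97M-V/def2-TZVP//B3LYP-D3(BJ)/def2-SVP in the gas phase.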